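`[CH:9]#[N+:6][NH-:8].N#C[C:1]1=[CH:7]C(=O)C=CC1=O`

Read from the drawing, a cyano group sits on C1 and a hydrogen on C7, each of these two carbons stands next to a ring carbonyl group, and C9 and N8 of the other molecule each bear one hydrogen: `[CH:9]#[N+:6][NH-:8].N#C[C:1]1=[CH:7]C(=O)C=CC1=O>>N#C[C@:1]12C(=O)C=CC(=O)[C@H:7]1[NH:8][N:6]=[CH:9]2`. As drawn, from left to right, this step is a 1,3-dipolar cycloaddition of a nitrile imine to an alkene.

The nitrile imine `[CH:9]#[N+:6][NH-:8]` is a chain of three heavy atoms, drawn with a triple bond between C9 and N6, a formal positive charge on N6 and a formal negative charge on N8. The other reactant, `N#C[C:1]1=[CH:7]C(=O)C=CC1=O`, is a cyano-substituted benzoquinone, a six-membered ring with two carbonyl groups opposite each other, and its double bond between C1 and C7 is the alkene of the step. The product `N#C[C@@:1]12[CH:9]=[N:6][NH:8][C@@H:7]1C(=O)C=CC2=O` is a bicycle in which a new five-membered ring shares one edge with the six-membered ring, and it carries no formal charges. Two bonds form, C9-C1 and N8-C7. C1-C7 drops to a single bond, and C9-N6, drawn triple on the left, is drawn double on the right. The neighbours of C1 are now C9, C7, the cyano carbon and a carbonyl carbon; those of C7 are N8, C1, a carbonyl carbon and its hydrogen. Both carbons are drawn as stereocentres.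

A reaction energy is the difference between the separate, relaxed molecules of the two sides; one set of geometries, optimised at B3LYP-D3(BJ)/def2-SVP, serves both levels; the comparison is of electronic energies in the gas phase. For this step the calculation gives a reaction energy of -56.5 kcal/mol at M06-2X/def2-TZVP and of -60.6 kcal/mol at ωB97M-V/def2-TZVP, a shift of -4.1 kcal/mol. For this class (323 counted steps), the shift has a median of -3.4 kcal/mol, eight of ten from -4.1 kcal/mol to -2.9 kcal/mol; this step is among those counted and lies at the lower end of that span. For a further step of this class, take 3.4 kcal/mol off the value at M06-2X/def2-TZVP, and the result estimates its reaction energy at ωB97M-V/def2-TZVP, with a margin of 0.7 kcal/mol, that span's farthest reach from its median; what the margin covers is the shift's spread among the counted steps, not the error of either level. Worked on this step, -56.5 kcal/mol less 3.4 kcal/mol makes -59.9 kcal/mol; the value computed at ωB97M-V/def2-TZVP is -60.6 kcal/mol, 0.7 kcal/mol away, inside the margin.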